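I read the drawing: `CC(=O)[CH:1]=[N+:7]=[N-:8].C[C:9]#[C:5]c1ccco1>>CC(=O)[C@H:1]1[N:7]=[N:8][C:9](C)=[C:5]1c1ccco1`. C1 carries an acetyl group and one hydrogen. It is bonded to N7, and N7 is bonded to the end nitrogen N8. The alkyne has a furyl ring on C5 and a methyl group on C9. The step drawn here, read from left to right, is a 1,3-dipolar cycloaddition of a diazo compound to an alkyne. Two bonds form: C1-C5 and N8-C9. C1-N7 drops to a single bond. C5-C9 drops to a double bond. The product ring has five atoms, and C1 is tetrahedral there.

How high is the climb? The forecaster reasoned that the acetyl group would spread the negative charge of the dipole. It expected a weaker and less reactive dipole. It reasoned that the furyl ring on C5 would pair well with the carbon end of the dipole. It expected the internal alkyne to be harder to approach than a terminal one. The forecaster judged that the barrier would end a bit above that of a simple diazo compound with a simple alkyne.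

And the whole step? The forecaster reasoned that two pi bonds would be traded for two sigma bonds. It expected the step to run downhill. It expected the lost conjugation of the acetyl group to temper the gain. It thought the missing full conjugation of the product ring would temper it as well.

Now I need numbers. The setting, unless another is named: electronic energy, ωB97M-V/def2-TZVP//B3LYP-D3(BJ)/def2-SVP, the gas phase, with a barrier measured from the separated molecules. I take the barrier. The calculation gives a barrier that comes to 19.0 kcal/mol in electronic energy above the separated molecules at ωB97M-V/def2-TZVP//B3LYP-D3(BJ)/def2-SVP in the gas phase. The blind forecast of 19.0 kcal/mol for the barrier in electronic energy above the separated molecules at ωB97M-V/def2-TZVP//B3LYP-D3(BJ)/def2-SVP in the gas phase was exactly right, which counts as a hit.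

I keep the geometries and change the level. The barrier in electronic energy above the separated molecules in the gas phase, always with the saddle point and the minima on both sides as optimised at B3LYP-D3(BJ)/def2-SVP, comes to 15.2 kcal/mol at B3LYP-D3(BJ)/def2-SVP, 22.9 kcal/mol at B3LYP/6-31G(d), 17.2 kcal/mol at M06-2X/6-31G(d), 18.4 kcal/mol at ωB97X-D/def2-SVP and 19.0 kcal/mol at ωB97M-V/def2-TZVP. I measure each against the level of the geometries. From B3LYP-D3(BJ)/def2-SVP to B3LYP/6-31G(d)//B3LYP-D3(BJ)/def2-SVP the barrier, counted from the separated molecules, rises by 7.7 kcal/mol; both barriers are in electronic energy in the gas phase. Next, from B3LYP-D3(BJ)/def2-SVP to M06-2X/6-31G(d)//B3LYP-D3(BJ)/def2-SVP the barrier, counted from the separated molecules, rises by 2.0 kcal/mol; both barriers are in electronic energy in the gas phase. Then, from B3LYP-D3(BJ)/def2-SVP to ωB97X-D/def2-SVP//B3LYP-D3(BJ)/def2-SVP the barrier, counted from the separated molecules, rises by 3.2 kcal/mol; both barriers are in electronic energy in the gas phase.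

Now I swap the medium. At B3LYP-D3(BJ)/def2-SVP, in electronic energy, a conductor-like polarizable continuum model of acetonitrile in place of the gas phase raises the barrier, counted from the separated molecules, by 3.0 kcal/mol. I repeat the swap: at B3LYP-D3(BJ)/def2-SVP, in electronic energy, the SMD (solvation model based on density) continuum model of acetonitrile in place of the gas phase raises the barrier, counted from the separated molecules, by 2.9 kcal/mol. I turn to the other solvent. At B3LYP-D3(BJ)/def2-SVP, in electronic energy, a conductor-like polarizable continuum model of toluene in place of the gas phase raises the barrier, counted from the separated molecules, by 1.6 kcal/mol. I repeat that swap too: at B3LYP-D3(BJ)/def2-SVP, in electronic energy, the SMD (solvation model based on density) continuum model of toluene in place of the gas phase raises the barrier, counted from the separated molecules, by 2.1 kcal/mol.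

Where does the step lead? The path ends with a reaction energy that comes to -44.2 kcal/mol in electronic energy between the minima at the two ends of the path at ωB97M-V/def2-TZVP//B3LYP-D3(BJ)/def2-SVP in the gas phase. I also note a reaction energy that comes to -39.7 kcal/mol in electronic energy between the minima at the two ends of the path at B3LYP-D3(BJ)/def2-SVP in the gas phase. I then count a reaction energy that comes to -51.6 kcal/mol in electronic energy between the separate, relaxed molecules of the two sides at ωB97M-V/def2-TZVP//B3LYP-D3(BJ)/def2-SVP in the gas phase. On the energy of the whole step: the blind forecast of -40.0 kcal/mol for the reaction energy in electronic energy between the separate, relaxed molecules of the two sides at ωB97M-V/def2-TZVP//B3LYP-D3(BJ)/def2-SVP in the gas phase was 11.6 kcal/mol too high.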